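The bonds to make and break, read off `CSc1ccc([N:1]=[N+:2]=[N-:6])cc1.FC(F)(F)[C:9]#[N:4]>>CSc1ccc(-[n:1]2[n:2][n:6][n:4][c:9]2C(F)(F)F)cc1`: N1-C9 forms, N6-N4 forms, and nothing is drawn as broken. I count the ring in the product: N1, N2, N6, N4, C9. That makes five atoms. The azide brings N1, N2 and N6, and the nitrile brings N4 and C9. The aryl ring stays on N1, and the trifluoromethyl group stays on C9. The step drawn here, read from left to right, is a 1,3-dipolar cycloaddition of an organic azide to a nitrile.

I need a saddle point for this step. I take the one optimised at B3LYP-D3(BJ)/def2-SVP, with the minima on both sides optimised there too. Every other level I look at is a single point on those geometries. Now my questions. How high is the barrier at each level? What does the reaction energy come to at each? How far does each barrier lie from the one at the geometry's own level?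

Barriers are counted from the separated molecules; unless something else is named they are given in electronic energy, in the gas phase, at B3LYP-D3(BJ)/def2-SVP. I start with the geometry's own level, and there the step has a 14.7 kcal/mol barrier in electronic energy above the separated molecules at B3LYP-D3(BJ)/def2-SVP in the gas phase. For the two ends of the step I note a reaction energy in electronic energy between the separate, relaxed molecules of the two sides at B3LYP-D3(BJ)/def2-SVP in the gas phase that comes to -34.8 kcal/mol.

Now I change level. The first single point yields an 18.0 kcal/mol barrier in electronic energy above the separated molecules at M06-2X/6-31G(d)//B3LYP-D3(BJ)/def2-SVP in the gas phase. The two ends then show a reaction energy in electronic energy between the separate, relaxed molecules of the two sides at M06-2X/6-31G(d)//B3LYP-D3(BJ)/def2-SVP in the gas phase that comes to -40.3 kcal/mol. Going from B3LYP-D3(BJ)/def2-SVP to M06-2X/6-31G(d)//B3LYP-D3(BJ)/def2-SVP, in electronic energy in the gas phase, raises the barrier, counted from the separated molecules, by 3.3 kcal/mol.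

I keep that family and change the basis set. Here I get a 19.6 kcal/mol barrier in electronic energy above the separated molecules at M06-2X/6-311+G(d,p)//B3LYP-D3(BJ)/def2-SVP in the gas phase. I write down a reaction energy in electronic energy between the separate, relaxed molecules of the two sides at M06-2X/6-311+G(d,p)//B3LYP-D3(BJ)/def2-SVP in the gas phase that comes to -35.4 kcal/mol beside it. Going from B3LYP-D3(BJ)/def2-SVP to M06-2X/6-311+G(d,p)//B3LYP-D3(BJ)/def2-SVP, in electronic energy in the gas phase, raises the barrier, counted from the separated molecules, by 4.9 kcal/mol.

One family remains, in two basis sets. The step now carries a 17.9 kcal/mol barrier in electronic energy above the separated molecules at ωB97X-D/def2-SVP//B3LYP-D3(BJ)/def2-SVP in the gas phase. Its two ends show a reaction energy in electronic energy between the separate, relaxed molecules of the two sides at ωB97X-D/def2-SVP//B3LYP-D3(BJ)/def2-SVP in the gas phase that comes to -41.2 kcal/mol. Going from B3LYP-D3(BJ)/def2-SVP to ωB97X-D/def2-SVP//B3LYP-D3(BJ)/def2-SVP, in electronic energy in the gas phase, raises the barrier, counted from the separated molecules, by 3.2 kcal/mol.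

I change the basis set once again. On the same geometries I land on a 22.8 kcal/mol barrier in electronic energy above the separated molecules at ωB97X-D/def2-TZVP//B3LYP-D3(BJ)/def2-SVP in the gas phase. For the ends I note a reaction energy in electronic energy between the separate, relaxed molecules of the two sides at ωB97X-D/def2-TZVP//B3LYP-D3(BJ)/def2-SVP in the gas phase that comes to -34.7 kcal/mol. Going from B3LYP-D3(BJ)/def2-SVP to ωB97X-D/def2-TZVP//B3LYP-D3(BJ)/def2-SVP, in electronic energy in the gas phase, raises the barrier, counted from the separated molecules, by 8.1 kcal/mol.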